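The forecaster thought of a carbene-like carbon pushing itself into a carbon-hydrogen bond. You have the two molecules in front of you, so let us name them. Partner A is `C[C-:4]=[NH2+:1]`, which bears N1 and C4, and partner B is `C=NNC[CH3:7]`, which bears C7 and H7.

Read the drawing with me. C4 carries a methyl group and is bonded to N1, with the formal minus on C4 and the formal plus on N1. C7 is the terminal methyl carbon of an ethyl group on a nitrogen, and H7 is one of its three hydrogens. Which bonds must change? C4-H7 forms, C4-C7 forms and C7-H7 breaks, while C4-N1 drops to a single bond. So C4 ends up carrying N1, its methyl group, the former H7 and C7.

What would you make of that carbon? The forecaster reasoned that donation from N1 should steady C4 and blunt its electrophilic side. It expected this carbon to be much less reactive than a bare alkylcarbene. The forecaster judged C7-H7 to be an ordinary primary bond with nothing nearby to weaken it. A strong bond of that kind should push the barrier up further.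

How would the hydrogen travel? The forecaster pictured the empty orbital of C4 engaging C7-H7 and H7 moving across toward C4. It expected H7 to stand roughly midway between the two carbons at the saddle point. The forecaster reasoned from all this to a figure for the barrier and to a length each for C4-H7 and C7-H7. The forecaster concluded that the transition state would be central.

Now to the calculation. What kind of path links these structures? The optimised structure has a single imaginary frequency of 1052i cm-1, and along the path the bonds change in one stage. Which atoms carry that mode? C7-H7 makes up 83% of the stretching of the three forming and breaking bonds in the imaginary mode. C4-H7 makes up 17% of the stretching of the three forming and breaking bonds in the imaginary mode. C4-C7 makes up 1% of the stretching of the three forming and breaking bonds in the imaginary mode.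

Take the bonds one at a time. What happens to C7-H7? You get C7-H7 at 1.10 Å at the reactant end of the path beside C7-H7 at 1.56 Å at the transition state. The forecast of 1.30 Å for C7-H7 is 0.26 Å shorter than the calculated value.

And C4-H7? The calculation sets C4-H7 at 1.11 Å at the product end of the path beside C4-H7 at 1.19 Å at the transition state. The forecast of 1.35 Å for C4-H7 is 0.16 Å longer than the calculated value.

The remaining bond is the new one between the two carbons. Here the structure has C4-C7 at 2.41 Å beside C4-C7 at 1.54 Å at the product end of the path.

For the next question, charges are IAO charges and bond orders are Wiberg bond orders in the IAO basis, at B3LYP-D3(BJ)/def2-SVP. How far has each bond come? You find C4-H7 with a bond order of 0.68 at the transition state, C4-C7 with a bond order of 0.46 and C7-H7 with a bond order of 0.25. As progress, C4-H7 stands at 73% of its change in bond order, and C7-H7 stands at 74% of its change in bond order. C4-C7 stands at 46% of its change in bond order. At the transition state, C7-H7 is further along than C4-C7. On average the three forming and breaking bonds stand at 65% of their change in bond order at the transition state, with a synchronicity of 0.86 at the transition state. The blind forecast that the transition state would be central does not hold: the saddle point is late.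

Does charge pass between the partners? Yes: partner A has given up 0.08 e of charge at the transition state, and partner B has taken up 0.08 e of charge at the transition state.

That leaves the height of the step. What follows is electronic energy at ωB97M-V/def2-TZVP on geometries from B3LYP-D3(BJ)/def2-SVP in the gas phase wherever nothing else is named, with each barrier counted from the separated molecules. What does it cost to bring the partners into this shape? The electronic distortion energy of partner A at B3LYP-D3(BJ)/def2-SVP in the gas phase, 5.0 kcal/mol, is smaller than that of partner B, 40.1 kcal/mol. Now the interaction enters the balance: the 5.0 kcal/mol of electronic energy to distort partner A, the 40.1 kcal/mol of electronic energy to distort partner B and the electronic interaction energy of -24.0 kcal/mol between them add up to the barrier of 21.1 kcal/mol in electronic energy above the separated molecules at B3LYP-D3(BJ)/def2-SVP in the gas phase. How high, then, is the step? The calculation arrives at a barrier in electronic energy above the separated molecules at ωB97M-V/def2-TZVP//B3LYP-D3(BJ)/def2-SVP in the gas phase that comes to 30.2 kcal/mol. The blind forecast of 22.0 kcal/mol for the barrier in electronic energy above the separated molecules at ωB97M-V/def2-TZVP//B3LYP-D3(BJ)/def2-SVP in the gas phase lies 8.2 kcal/mol under the calculated value.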